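`COC(=O)c1ccc([N+:2]([BH3-:8])=[CH2:6])cc1>>COC(=O)c1ccc([N:2]([BH2:8])[CH3:6])cc1`

`COc1ccc([N+:2]([BH3-:8])=[CH2:6])cc1>>COc1ccc([N:2]([BH2:8])[CH3:6])cc1`

As drawn, from left to right, either reaction is a hydride shift from boron to carbon in the Lewis adduct of a borane and an imine.

Same in both: an aryl ring on N2, a boron B8 bonded to N2, and a methylene carbon C6 joined to N2 by a double bond. Formal charges as drawn: plus on N2, minus on B8. B8 carries three hydrogens, and H8 is the one that shifts. Bond changes, identical for the two: H8-C6 forms, B8-H8 breaks, and C6-N2 drops to a single bond. The one changed group is the substituent on the ring. The 4-(methoxycarbonyl)phenyl member has a methoxycarbonyl group there; the 4-methoxyphenyl member has a methoxy group. Position, same in each: on the ring carbon opposite the ring carbon bonded to N2. That puts the substituent further off from the reacting atoms, across the ring from N2, on no atom that gains or loses a bond and next to none. Products: in each, N2 is neutral and carries the aryl ring, a methyl group made up of C6 with the former H8 now on it, and B8, which keeps its two remaining hydrogens and is neutral too.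

No lower barrier is named where the two lie within 1.0 kcal/mol; a barrier means, for both members, the height above the reactant at its lowest located minimum; the energies at both levels rest on the geometries optimised at B3LYP-D3(BJ)/def2-SVP; the kind of energy and the medium stay the same throughout: electronic energy, in the gas phase.

At B3LYP-D3(BJ)/def2-SVP the calculation gives 25.8 kcal/mol for the 4-(methoxycarbonyl)phenyl member and 28.0 kcal/mol for the 4-methoxyphenyl member, a gap of 2.2 kcal/mol with the 4-(methoxycarbonyl)phenyl member as the lower.

The barriers at ωB97M-V/def2-TZVP are 26.2 kcal/mol for the 4-(methoxycarbonyl)phenyl member and 27.5 kcal/mol for the 4-methoxyphenyl member; the 4-(methoxycarbonyl)phenyl member's is the lower by 1.3 kcal/mol.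

The change from B3LYP-D3(BJ)/def2-SVP to ωB97M-V/def2-TZVP moves the 4-(methoxycarbonyl)phenyl member's barrier by +0.4 kcal/mol and the 4-methoxyphenyl member's by -0.5 kcal/mol; the gap between the two, counted as the 4-methoxyphenyl member's barrier less the 4-(methoxycarbonyl)phenyl member's, changes from +2.2 kcal/mol to +1.3 kcal/mol, by 0.9 kcal/mol.

For the 115 pairs counted in this class, which 80 reactions make up, a gap moves by 0.8 kcal/mol in the median where a barrier moves by 0.7 kcal/mol (sizes alone), and by 1.5 kcal/mol or less in eight pairs of ten; of the 75 pairs whose gap is called at B3LYP-D3(BJ)/def2-SVP, the order is kept at ωB97M-V/def2-TZVP by 65, turned round by none and too close to call for 10; this pair is among those counted.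

For a further pair of this class, the gap at B3LYP-D3(BJ)/def2-SVP stands for the gap at ωB97M-V/def2-TZVP, give or take 1.5 kcal/mol in eight cases of ten; a single barrier moves no further here than a gap: 0.7 kcal/mol in the median against 0.8 kcal/mol; how true either level is lies outside these numbers.

For this pair the gap's move is 0.9 kcal/mol: within the 1.5 kcal/mol of eight in ten; the 4-(methoxycarbonyl)phenyl member has the lower barrier at B3LYP-D3(BJ)/def2-SVP and at ωB97M-V/def2-TZVP alike: the order holds.

How often such an estimate holds was counted on some computed cases of the class; for further cases it may hold less often.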